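Two bonds have to be made in `Clc1cccc([N:7]=[N+:3]=[N-:9])c1.C/[CH:4]=[CH:1]\[N+](=O)[O-]>>C[C@@H:4]1[N:9]=[N:3][N:7](c2cccc(Cl)c2)[C@@H:1]1[N+](=O)[O-]`: N7-C1 and N9-C4. On the breaking side our column is empty: as drawn, N7-N3 drops to a single bond and C1-C4 drops to a single bond, and both stay in place. The step drawn here, read from left to right, is a 1,3-dipolar cycloaddition of an azide to an alkene. Partner A is `[N-:9]=[N+:3]=[N:7]c1cccc(Cl)c1`, which bears N3, N7 and N9, and partner B is `C/[CH:4]=[CH:1]\[N+](=O)[O-]`, which bears C1 and C4.

Let us look at what sits on these atoms. C1 carries the nitro group, C4 carries a methyl group, and N7 carries the chlorine-bearing phenyl ring. The labels fix who meets whom: N7 goes to C1, the carbon with the nitro group, and N9 goes to C4, the carbon with the methyl group. N3 stays bonded to both of its neighbours. The drawn product holds a five-membered ring of N7, N3, N9, C4 and C1.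

That leaves us some open questions on the board. How far has each new bond come at the saddle point? Which partner gives electrons? How high is the climb, and where does the step end?

By bond order is meant the Wiberg bond order in the IAO basis, by charge the IAO charge, at B3LYP-D3(BJ)/def2-SVP. The optimised saddle point has N7-C1 at 2.16 Å and N9-C4 at 1.98 Å at the transition state. In the finished ring we have N7-C1 measuring 1.42 Å at the product end of the path and N9-C4 measuring 1.48 Å. How far has each bond come? N7-C1 stands at 30% of its change in bond order at the transition state, and N9-C4 stands at 46% of its change in bond order. At the transition state, N7-C1 is less advanced than N9-C4. The bonds already present carry a bond order of 1.39 for N7-N3 at the transition state, a bond order of 1.41 for C1-C4 and a bond order of 2.06 for N9-N3. Where between the two ends do we stand? The two forming bonds have made 38% of their change in bond order on average, and this is an early transition state. How many stages does the path have? Along the path the bonds change in one stage.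

Now the electrons, where two frontier pairings are open to us. The gap from the HOMO of partner A to the LUMO of partner B at B3LYP-D3(BJ)/def2-SVP, 4.1 eV, is smaller than the gap from the HOMO of partner B to the LUMO of partner A at B3LYP-D3(BJ)/def2-SVP, 6.6 eV. At the saddle point the two partners carry a net charge of 0.01 e on partner A at the transition state and a net charge of -0.01 e on partner B at the transition state.

Now we can turn to the height of the climb. Unless something else is named, barriers are counted from the separated molecules and given in electronic energy with zero-point energy, in the gas phase, at M06-2X/def2-TZVP//B3LYP-D3(BJ)/def2-SVP. The calculation gives a 22.3 kcal/mol barrier above the separated molecules, in electronic energy with zero-point energy at M06-2X/def2-TZVP//B3LYP-D3(BJ)/def2-SVP in the gas phase. What does it cost to bend each partner into shape? The electronic distortion energy of partner A at B3LYP-D3(BJ)/def2-SVP in the gas phase, 24.6 kcal/mol, is larger than that of partner B, 10.0 kcal/mol. On the same footing, the 24.6 kcal/mol of electronic energy to distort partner A, the 10.0 kcal/mol of electronic energy to distort partner B and the electronic interaction energy of -22.2 kcal/mol between them add up to the barrier of 12.4 kcal/mol in electronic energy above the separated molecules at B3LYP-D3(BJ)/def2-SVP in the gas phase.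

Where does the step end? We close the path with a reaction energy that comes to -26.1 kcal/mol between the separate, relaxed molecules of the two sides, in electronic energy with zero-point energy at M06-2X/def2-TZVP//B3LYP-D3(BJ)/def2-SVP in the gas phase.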